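What has to be known before any barrier is quoted here? Start with what the drawing settles. In `CC(=O)c1ccc([C:3]2=[CH:5][CH2:1][C:6](=O)[O:9][CH2:2]2)cc1` the six-membered ring runs through C3, C5, C1, C6, O9 and C2. C3 bears a benzene ring with an acetyl group in the para position, and it is joined by a double bond to C5 and by a single bond to the methylene carbon C2. C1 is a second methylene carbon, and it stands between C5 and C6. C6 is the carbonyl carbon of the ester group, and O9 is the ester oxygen in the ring, bonded to C2.

Which bonds must change? Two bonds break: C1-C6 and C2-O9. C1-C5 and C3-C2 each rise to a double bond, C5-C3 drops to a single bond, and O9-C6 rises to a double bond. The ring is gone on the right-hand side, which holds `[CH2:1]=[CH:5][C:3](=[CH2:2])c1ccc(C(C)=O)cc1` and `O=C=O`, and the benzene ring stays on C3. The step drawn here, read from left to right, is a retro-hetero-Diels-Alder loss of carbon dioxide from a 3,6-dihydro-2-pyranone to a diene.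

Two things remain open. How high is the saddle point, and where do the separated products lie? A sceptic also asks how much of any answer belongs to the chosen level. The saddle point and the minima on both sides were optimised at B3LYP-D3(BJ)/def2-SVP, and every other level here is a single point on those geometries.

Barriers are counted from the reactant at its lowest located minimum; unless something else is named they are given in electronic energy, in the gas phase, at B3LYP-D3(BJ)/def2-SVP. What does the geometry's own level say? The calculation gives a 41.2 kcal/mol barrier in electronic energy above the reactant at its lowest located minimum at B3LYP-D3(BJ)/def2-SVP in the gas phase. For the two sides of the step it gives a 3.3 kcal/mol reaction energy in electronic energy between the separate, relaxed molecules of the two sides at B3LYP-D3(BJ)/def2-SVP in the gas phase.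

Now the single points on those geometries. What height comes back at B3LYP/def2-SVP? This level yields a 42.0 kcal/mol barrier in electronic energy above the reactant at its lowest located minimum at B3LYP/def2-SVP//B3LYP-D3(BJ)/def2-SVP in the gas phase. The two sides stand at a -0.3 kcal/mol reaction energy in electronic energy between the separate, relaxed molecules of the two sides at B3LYP/def2-SVP//B3LYP-D3(BJ)/def2-SVP in the gas phase. Going from B3LYP-D3(BJ)/def2-SVP to B3LYP/def2-SVP//B3LYP-D3(BJ)/def2-SVP, in electronic energy in the gas phase, moves the barrier, counted from the reactant at its lowest located minimum, by 0.8 kcal/mol, which counts as about the same.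

What of B3LYP/6-31G(d), with its other basis set? Here the saddle point stands at a 40.8 kcal/mol barrier in electronic energy above the reactant at its lowest located minimum at B3LYP/6-31G(d)//B3LYP-D3(BJ)/def2-SVP in the gas phase. The two sides come out at a 0.4 kcal/mol reaction energy in electronic energy between the separate, relaxed molecules of the two sides at B3LYP/6-31G(d)//B3LYP-D3(BJ)/def2-SVP in the gas phase. Going from B3LYP-D3(BJ)/def2-SVP to B3LYP/6-31G(d)//B3LYP-D3(BJ)/def2-SVP, in electronic energy in the gas phase, moves the barrier, counted from the reactant at its lowest located minimum, by 0.4 kcal/mol, which counts as about the same.

Next comes another functional on the same basis set. How high is the saddle point at PBE0-D3(BJ)/def2-SVP? On those geometries the calculation places it at a 46.6 kcal/mol barrier in electronic energy above the reactant at its lowest located minimum at PBE0-D3(BJ)/def2-SVP//B3LYP-D3(BJ)/def2-SVP in the gas phase. The two sides are separated by a 10.4 kcal/mol reaction energy in electronic energy between the separate, relaxed molecules of the two sides at PBE0-D3(BJ)/def2-SVP//B3LYP-D3(BJ)/def2-SVP in the gas phase. Going from B3LYP-D3(BJ)/def2-SVP to PBE0-D3(BJ)/def2-SVP//B3LYP-D3(BJ)/def2-SVP, in electronic energy in the gas phase, raises the barrier, counted from the reactant at its lowest located minimum, by 5.3 kcal/mol.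

One level remains, and it differs in both functional and basis set. What does ωB97X-D/def2-TZVP report for the same structures? The saddle point carries a 45.4 kcal/mol barrier in electronic energy above the reactant at its lowest located minimum at ωB97X-D/def2-TZVP//B3LYP-D3(BJ)/def2-SVP in the gas phase. Between the two sides lies a 0.5 kcal/mol reaction energy in electronic energy between the separate, relaxed molecules of the two sides at ωB97X-D/def2-TZVP//B3LYP-D3(BJ)/def2-SVP in the gas phase. Going from B3LYP-D3(BJ)/def2-SVP to ωB97X-D/def2-TZVP//B3LYP-D3(BJ)/def2-SVP, in electronic energy in the gas phase, raises the barrier, counted from the reactant at its lowest located minimum, by 4.2 kcal/mol.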